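`[H]/[N:2]=[CH:3]\C(N)NN.C[OH:6]`

Student: How high is the barrier when methanol adds across the carbon-nitrogen double bond of `[H]/[N:2]=[CH:3]\C(N)NN`, and how does that number differ from one level of theory to another?

Tutor: Begin with the ring of four atoms at the saddle point, the reacting atoms C3, N2, O6 and H6, where all the bond changes happen. In the imine, N2 is doubly bonded to C3, and C3 also carries a carbon bearing an amino group and a hydrazinyl group. Methanol, `C[OH:6]`, brings O6 with its methyl group and H6. The product `C[O:6][NH:2][CH2:3]C(N)NN` tells us what has to change. O6-H6 breaks, C3-H6 forms, N2-O6 forms, and C3-N2 drops to a single bond. So two bonds form and one breaks in this step, and the oxygen ends up on nitrogen while the hydrogen ends up on carbon.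

The saddle point and the minima on both sides were optimised at B3LYP-D3(BJ)/def2-SVP, and every other level is a single point on those structures. Two questions are open: how high does the saddle point lie above the separated molecules, and how far apart do the levels put it?

A word on the energies: unless something else is named, an energy here is an electronic energy at B3LYP-D3(BJ)/def2-SVP in the gas phase, and a barrier is counted from the separated molecules. For the step as drawn, the calculation arrives at a barrier in electronic energy above the separated molecules at B3LYP-D3(BJ)/def2-SVP in the gas phase that comes to 65.8 kcal/mol. What do the other two levels give for the same saddle point? One of them is a barrier in electronic energy above the separated molecules at M06-2X/def2-TZVP//B3LYP-D3(BJ)/def2-SVP in the gas phase that comes to 81.4 kcal/mol. The other is a barrier in electronic energy above the separated molecules at ωB97M-V/def2-TZVP//B3LYP-D3(BJ)/def2-SVP in the gas phase that comes to 77.3 kcal/mol.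

How far does each stand from the geometry's own level? Going from B3LYP-D3(BJ)/def2-SVP to M06-2X/def2-TZVP//B3LYP-D3(BJ)/def2-SVP, in electronic energy in the gas phase, raises the barrier, counted from the separated molecules, by 15.7 kcal/mol. In the same way, going from B3LYP-D3(BJ)/def2-SVP to ωB97M-V/def2-TZVP//B3LYP-D3(BJ)/def2-SVP, in electronic energy in the gas phase, raises the barrier, counted from the separated molecules, by 11.6 kcal/mol.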